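`[CoH:6]<-1(<-[P:4](C)(C)C)(<-[C-]#[O+])(<-[C-:3]#[O+])<-[CH2:2]=[CH:1]1COc1c(cc(F)c(c1)-n1c(=O)n(c(C)n1)C(F)F)Cl`

The organic partner is an aryl allyl ether, held side-on on Co6 through C1 and C2 of its terminal alkene. Its aryl ring carries a chlorine, a fluorine and a triazolone ring. You asked what the hydrogen on that cobalt does to this alkene. Here is the step: `[CoH:6]<-1(<-[P:4](C)(C)C)(<-[C-]#[O+])(<-[C-:3]#[O+])<-[CH2:2]=[CH:1]1COc1c(cc(F)c(c1)-n1c(=O)n(c(C)n1)C(F)F)Cl>>[Co:6](<-[C-:3]#[O+])([CH2:2][CH2:1]COc1cc(c(F)cc1Cl)-n1nc(n(C(F)F)c1=O)C)(<-[C-]#[O+])<-[P:4](C)(C)C`. The drawing shows an insertion of an alkene into a cobalt-hydrogen bond that gives the linear alkyl. The ligands on Co6 at the start include trimethylphosphine and two carbon monoxide ligands, and H6 sits on the same metal. A neural network potential named OrbMol v2 yielded the geometries and energies; OrbMol v2 was fitted to ωB97M-V/def2-TZVPD, and a small network taught at this level on similar steps corrected both geometries and energies. The alkene starts lined up with the bond from Co6 to H6. On Co6, P4 starts opposite H6, and at the end it still stands opposite H6. C1-H6 forms while Co6-H6 and Co6-C1 turn into an agostic contact. Though it is not drawn, at the end H6 and C1 are still held by Co6, an agostic contact.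

The forecaster was given the drawing, the kind of step, the method and a note on the starting form, but no number. The forecaster reasoned that the strong donor P4 pushed electron density onto Co6, which held the alkene more firmly through back-donation and made it less electrophilic. It judged that the same donor, standing opposite H6, weakened and polarised the Co6-H6 bond, so that H6 should migrate readily. It expected the two carbonyl ligands to act as acceptors and steady the electron-poorer alkyl. It reasoned that H6 had to bend towards C1 while C2 stayed on the metal as the sigma-bonded carbon, at some steric cost from the aryloxymethyl arm on C1, and that the distant rings mattered little. It judged that an alkene already aligned needed no rotation, which pointed to an easy passage and a low barrier, with an agostic contact from the new C1-H6 bond relieving the alkyl. It expected an early to middling saddle point, with H6 still tied firmly to Co6 and C1-H6 still long.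

The zero is the first minimum, with gas-phase electronic energy. The step needs a climb of 2.6 kcal/mol to the saddle point. A single starting conformer stands behind the barrier. The guess for the barrier, 9.0 kcal/mol, turned out 6.4 kcal/mol too high. The end lies at 0.2 kcal/mol against the start, which counts as level. In one direction, forward or back, the barrier lies near the error of the method. Zero-point energy is missing from the electronic energies, and a hydrogen moves in this step.

Turn now to the lengths around H6. Co6-H6 is 1.48 Å in the starting form, 1.49 Å at the top of the barrier and 1.64 Å in the final form. For Co6-H6 at the saddle point the guess stood at 1.50 Å, 0.01 Å too long. C1-H6 goes from 1.61 Å at the top of the barrier to 1.22 Å in the final form. On C1-H6 at the saddle point the forecaster said 1.70 Å, which is 0.09 Å too long. The alkene carbons and the other ligands move along with it. In the starting form Co6-C1 is 2.15 Å, at the top of the barrier 2.11 Å, in the final form 2.14 Å. C1-C2 passes from 1.37 Å in the starting form to 1.40 Å at the top of the barrier and to 1.48 Å in the final form. Co6-C2 runs from 2.06 Å at the top of the barrier to 1.97 Å in the final form. Co6-P4 passes from 2.18 Å in the starting form to 2.16 Å at the top of the barrier and to 2.13 Å in the final form. At the top of the barrier Co6-C3 is 1.78 Å; it is 1.76 Å in the starting form and 1.81 Å in the final form.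

All three points were treated with paired spins, as a singlet. Forms with the ligands rearranged were not computed. No other reactive group of the molecule was examined. The calculation did not choose which carbon ends on cobalt; the drawing set it.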